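`[CH:3]#[N+:8][CH2-:5].C[C:7](C(F)(F)F)=[CH2:4]`

A methyl group and a trifluoromethyl group sit on C7 of the alkene in the reaction as drawn, `[CH:3]#[N+:8][CH2-:5].C[C:7](C(F)(F)F)=[CH2:4]>>C[C@:7]1(C(F)(F)F)[CH:3]=[N:8][CH2:5][CH2:4]1`. As drawn, from left to right, this step is a 1,3-dipolar cycloaddition of a nitrile ylide to an alkene. The nitrile ylide `[CH:3]#[N+:8][CH2-:5]` is a chain of three heavy atoms, C3, N8 and C5. The central atom N8 bears a formal positive charge and carries no hydrogen. The end atom C5 bears a formal negative charge and two hydrogens, and the other end atom C3 carries one hydrogen. The carbon-nitrogen triple bond of the ylide lies on the C3 side of the chain. Neither end of the ylide bears a group beyond hydrogen. The alkene `[CH2:4]=[C:7](C)C(F)(F)F` has two very different ends. C4 is a methylene end with two hydrogens, and C7 carries no hydrogen at all, only the methyl group and the trifluoromethyl group. The three fluorine atoms of that group take part in none of the bond changes. The two ends of the ylide meet the two ends of the alkene, and two bonds form. C3-C7 forms between the end of the ylide with one hydrogen and the substituted alkene carbon. C5-C4 forms between the two methylene ends. C7-C4 drops to a single bond. The carbon-nitrogen triple bond of the ylide appears as a carbon-nitrogen double bond in the product. No atom is lost and no hydrogen changes its carbon. The product `C[C@:7]1(C(F)(F)F)[CH:3]=[N:8][CH2:5][CH2:4]1` holds a new five-membered ring of C3, N8, C5, C4 and C7. Both formal charges are gone, and C7 now bears four carbon substituents and is drawn as a stereocentre of one configuration. B3LYP-D3(BJ)/def2-SVP for energies, geometries and harmonic frequencies alike, ideal gases at 298.15 K and 1 atm each; in this class two molecules meet at the saddle point, and barriers count from the separated molecules. From electronic to Gibbs free energy a barrier adds three changes: zero-point energy, thermal enthalpy, and entropy times minus the temperature. The barrier goes from 2.5 kcal/mol in electronic energy to 15.7 kcal/mol in free energy: by +13.2 kcal/mol. By itself the entropy term is +12.6 kcal/mol: two molecules that moved freely are one unit at the saddle point, and that motion is now vibration. 104 reactions counted for the class: a median correction of +13.2 kcal/mol, four in five between +12.6 kcal/mol and +13.8 kcal/mol; here it lies inside that range. A margin of 0.6 kcal/mol around the electronic barrier plus 13.2 kcal/mol took in at least four in five of these reactions: keep it for a further reaction. Here: 15.7 kcal/mol by the sum, 15.7 kcal/mol by the calculation: 0.0 kcal/mol apart, inside the margin.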